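`C[C:7](O)([C:1]#N)[C:9](O)=[O:5]`

A: Two bonds carry the change. C1-O5 forms and C7-C1 breaks. Beside them, C7-C9 rises to a double bond and C9-O5 drops to a single bond.

B: Show me where those atoms sit in the starting molecule.

A: The reactant is `C[C:7](O)([C:1]#N)[C:9](O)=[O:5]`. C7 bears a methyl group, a hydroxyl group, the cyano carbon C1 and the carboxyl carbon C9. O5 is the doubly bonded oxygen on C9.

B: And at the other end?

A: The product is `C/[C:7](O)=[C:9](/O)[O:5][C:1]#N`. The cyano group now hangs on O5, and C7 and C9 are the two ends of an alkene, each with a hydroxyl group.

B: So the cyano group moves from carbon to oxygen across C9. Which atoms take part in the move?

A: C1, C7, C9 and O5. At the transition state these reacting atoms form a ring of four atoms.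

B: Then my questions. How high is the barrier? Where on the path does the transition state lie? How far has each of the two bonds come at a given point? Does the path have any stop on the way?

A: The last one can be settled at once: the path has a single stage.

B: Good. We need conventions now, for the energies and for the bond orders alike.

A: For the energies, the level is B3LYP-D3(BJ)/def2-SVP in the gas phase and the energies are given in electronic energy, unless something else is named; a barrier is counted from the minimum at the reactant end of the path. For the rest, the charges are IAO charges and the bond orders are of Wiberg's kind, in the IAO basis.

B: Take a point in the middle of the stretch and look at the cyano carbon, held between C7 and O5.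

A: There, at 52% of the stretch of the path in which the bonds change the electronic energy at B3LYP-D3(BJ)/def2-SVP in the gas phase is 84.1 kcal/mol above the minimum at the reactant end of the path, with C1-O5 at 1.60 Å (bond order 0.53), C7-C1 at 1.85 Å (0.62).

B: What does the calculation say on the halfway marks of the two bonds?

A: For the new bond, C1-O5 is half changed at 54% of the stretch of the path in which the bonds change. For the old one, C7-C1 is half changed at 59% of that stretch.

B: Next the top of the path. Where is it?

A: In the calculation, the transition state lies at 62% of that stretch. As a verdict on its position, judged by how far the bond changes have come, the transition state is late.

B: And its height?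

A: The path's own profile has a barrier in electronic energy above the minimum at the reactant end of the path at B3LYP-D3(BJ)/def2-SVP in the gas phase that comes to 88.4 kcal/mol. A single-point energy on the same geometries yields a barrier in electronic energy above the minimum at the reactant end of the path at ωB97M-V/def2-TZVP//B3LYP-D3(BJ)/def2-SVP in the gas phase that comes to 90.8 kcal/mol.

B: One look beyond the top, then. What I want to see is how much of a hold C7 still has on the cyano carbon, and what the distance to O5 is.

A: On the product side, at 75% of the stretch of the path in which the bonds change the electronic energy at B3LYP-D3(BJ)/def2-SVP in the gas phase is 84.2 kcal/mol above the minimum at the reactant end of the path, with C1-O5 at 1.39 Å (bond order 0.95), C7-C1 at 2.06 Å (0.23).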